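Student: How close can somebody come to the barrier and the transition-state geometry of this cycloaddition when only the drawn structures are at hand?

Tutor: Let us begin with what the forecaster could see. It had the two reactants and the product as drawn, the list of bonds that change, the level and the medium. It had no energy, no length, no bond order and no charge from the calculation.

The whole reaction is `Cl[C:3]([CH:2]=[CH2:9])=[CH2:4].O=C1C=CC(=O)[CH:1]=[C:8]1Cl>>O=C1C=CC(=O)[C@@H:1]2[CH2:9][CH:2]=[C:3](Cl)[CH2:4][C@:8]12Cl`. To name the molecules, partner A is `[CH2:9]=[CH:2][C:3](=[CH2:4])Cl`, which bears C2, C3, C4 and C9, and partner B is `O=C1C=CC(=O)[C:8](Cl)=[CH:1]1`, which bears C1 and C8. Read the drawing slowly. In partner A a chlorine stands on C3, and C9 and C4 are the two methylene ends of the four-carbon chain. In partner B a chlorine stands on C8, while C1 bears a hydrogen, and each of these two carbons is joined to a carbonyl carbon of the ring. C9-C1 forms and C4-C8 forms. C2-C3 rises to a double bond. C9-C2 drops to a single bond, and so does C3-C4, and so does C1-C8. In the product C8 carries four substituents, none of them hydrogen.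

Now the forecast. The forecaster reasoned that two carbonyl groups next to the reacting double bond of partner B should make the climb an easy one. It thought that the chlorine on partner A would take a little of that advantage away. It also expected the dispersion correction of the method to bring the electronic barrier down somewhat. On the geometry, the forecaster argued that the chlorine on C8 would hold back the bond to that carbon. It expected the contact between C1 and C9 to be the tighter of the two, since C9 is the chain end remote from the chlorine on C3 in the forecaster's view. The forecaster concluded that C4-C8 would be clearly the longer one. Because it expected heat to be released, the forecaster judged that the saddle point should lie early on the path.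

We turn to the calculation, geometry before energy. The reacting atoms form a ring of six atoms at the saddle point, in the endo shape, and along the path the bonds change in one stage. The optimised structure has C9-C1 at 2.11 Å at the transition state. The forecast of 2.20 Å for C9-C1 was 0.09 Å too long, which counts as a hit. The other new contact appears as C4-C8 at 2.35 Å. For this second distance, the forecast of 2.55 Å for C4-C8 was 0.20 Å too long.

How far have the bonds come at that point? A convention is needed here: charges are IAO charges and bond orders are Wiberg bond orders in the IAO basis, at B3LYP-D3(BJ)/def2-SVP. By that measure C9-C1 has made 42% of its change in bond order at the transition state, and C4-C8 has made 29% of its change in bond order. Across the pair, on average the two forming bonds stand at 36% of their change in bond order. Regarding the position on the path: the blind forecast that the transition state would be early holds: this is an early transition state.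

A look at the electrons between the two molecules belongs here as well. In the orbital energies, the gap from the HOMO of partner A to the LUMO of partner B at B3LYP-D3(BJ)/def2-SVP, 2.9 eV, is smaller than the gap from the HOMO of partner B to the LUMO of partner A at B3LYP-D3(BJ)/def2-SVP, 6.5 eV. At the saddle point partner A has given up 0.16 e of charge at the transition state.

What remains is the height of the climb. One more convention comes before any energy: barriers are counted from the separated molecules; unless something else is named they are given in electronic energy, in the gas phase, at PBE0-D3(BJ)/def2-TZVP//B3LYP-D3(BJ)/def2-SVP. The product side lies at a reaction energy in electronic energy between the separate, relaxed molecules of the two sides at PBE0-D3(BJ)/def2-TZVP//B3LYP-D3(BJ)/def2-SVP in the gas phase that comes to -46.9 kcal/mol. The choice of functional matters for the height, and two values mark the span. One functional yields a barrier of 14.8 kcal/mol in electronic energy above the separated molecules at ωB97M-V/def2-TZVP//B3LYP-D3(BJ)/def2-SVP in the gas phase. At the geometry's own level the result is a barrier of 7.9 kcal/mol in electronic energy above the separated molecules at B3LYP-D3(BJ)/def2-SVP in the gas phase. The third functional puts the climb at a barrier of 9.4 kcal/mol in electronic energy above the separated molecules at PBE0-D3(BJ)/def2-TZVP//B3LYP-D3(BJ)/def2-SVP in the gas phase. The blind forecast of 14.0 kcal/mol for the barrier in electronic energy above the separated molecules at PBE0-D3(BJ)/def2-TZVP//B3LYP-D3(BJ)/def2-SVP in the gas phase was 4.6 kcal/mol too high.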